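Start from what is drawn: `CN(C)C(=O)C[C:3][O:7]C.C[SiH3:8]>>CN(C)C(=O)C[C@@H:3]([O:7]C)[SiH2:8]C`. On the left, C3 has two neighbours: O7, which carries a methyl group, and a methylene carbon that leads on to the dimethylamide group. In the partner, Si8 carries a methyl group, H8 and two further hydrogens. Two bonds form, C3-Si8 and C3-H8, and Si8-H8 breaks. As drawn, from left to right, this step is an insertion of a singlet carbene into the Si-H bond of a hydrosilane.

Three things are open. How high is the barrier of this step? How much does that figure depend on the kind of energy? And how much does it depend on the level of theory and the medium?

Any barrier is a difference, and a sceptic wants its terms named. Unless something else is named, an energy here is an electronic energy at ωB97M-V/def2-TZVP on geometries from B3LYP-D3(BJ)/def2-SVP in the gas phase and a barrier is counted from the complex of the two partners. On that footing, the calculation finds a 1.9 kcal/mol barrier above the complex of the two partners, in electronic energy at ωB97M-V/def2-TZVP//B3LYP-D3(BJ)/def2-SVP in the gas phase.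

Is the bare electronic figure the whole answer? Take the kinds of energy one at a time, beginning with zero-point energy, where the step has a 2.3 kcal/mol barrier above the complex of the two partners, in electronic energy with zero-point energy at ωB97M-V/def2-TZVP//B3LYP-D3(BJ)/def2-SVP in the gas phase. Enthalpy is the next kind to ask about, and there the same saddle point carries a 1.3 kcal/mol barrier above the complex of the two partners, in enthalpy at ωB97M-V/def2-TZVP//B3LYP-D3(BJ)/def2-SVP in the gas phase. Free energy comes next, with a 4.7 kcal/mol barrier above the complex of the two partners, in free energy (harmonic, 1 atm) at ωB97M-V/def2-TZVP//B3LYP-D3(BJ)/def2-SVP in the gas phase.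

What about the softest vibrations? In the treatment of low modes after Grimme, each vibration's entropy lies between that of a harmonic oscillator and that of a free rotor, the softer vibration lying closer to the rotor, while zero-point energy and enthalpy stay harmonic. That treatment gives the step a 3.6 kcal/mol barrier above the complex of the two partners, in free energy (low modes after Grimme, 1 atm) at ωB97M-V/def2-TZVP//B3LYP-D3(BJ)/def2-SVP in the gas phase.

The standard state still has to be named. The harmonic treatment then comes to a 4.7 kcal/mol barrier above the complex of the two partners, in free energy (harmonic, 1 M) at ωB97M-V/def2-TZVP//B3LYP-D3(BJ)/def2-SVP in the gas phase, and the treatment after Grimme to a 3.6 kcal/mol barrier above the complex of the two partners, in free energy (low modes after Grimme, 1 M) at ωB97M-V/def2-TZVP//B3LYP-D3(BJ)/def2-SVP in the gas phase.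

Now keep the geometries and change the method. What happens to the figure? In the calculation, the barrier in electronic energy above the complex of the two partners in the gas phase, always with the saddle point and the minima on both sides as optimised at B3LYP-D3(BJ)/def2-SVP, comes to 1.2 kcal/mol at B3LYP-D3(BJ)/def2-SVP, 2.3 kcal/mol at M06-2X/6-311+G(d,p), 1.8 kcal/mol at ωB97X-D/def2-SVP and 1.9 kcal/mol at ωB97M-V/def2-TZVP. One of these levels can be set directly against the level of the geometries. With B3LYP-D3(BJ)/def2-SVP as the reference, ωB97X-D/def2-SVP//B3LYP-D3(BJ)/def2-SVP moves the barrier, counted from the complex of the two partners, by no more than 0.6 kcal/mol, in electronic energy in the gas phase: the two values count as about the same.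

What remains to be tested is the medium. Two solvents are on hand, each in two continuum models. For the former solvent, going from the gas phase to a conductor-like polarizable continuum model of acetonitrile at B3LYP-D3(BJ)/def2-SVP, in electronic energy, moves the barrier, counted from the complex of the two partners, by 0.4 kcal/mol: the two values count as about the same, and going from the gas phase to the SMD (solvation model based on density) continuum model of acetonitrile at B3LYP-D3(BJ)/def2-SVP, in electronic energy, moves the barrier, counted from the complex of the two partners, by 0.4 kcal/mol: the two values count as about the same. For the latter, going from the gas phase to a conductor-like polarizable continuum model of toluene at B3LYP-D3(BJ)/def2-SVP, in electronic energy, moves the barrier, counted from the complex of the two partners, by 0.2 kcal/mol: the two values count as about the same, and going from the gas phase to the SMD (solvation model based on density) continuum model of toluene at B3LYP-D3(BJ)/def2-SVP, in electronic energy, moves the barrier, counted from the complex of the two partners, by 0.1 kcal/mol: the two values count as about the same.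

Where does the step lead, once C3 is bonded to Si8, the former H8, O7 and the methylene carbon? The step has a reaction energy of -65.9 kcal/mol between the minima at the two ends of the path, in electronic energy at B3LYP-D3(BJ)/def2-SVP in the gas phase. The path shows a reaction energy of -64.5 kcal/mol between the minima at the two ends of the path, in electronic energy at ωB97M-V/def2-TZVP//B3LYP-D3(BJ)/def2-SVP in the gas phase.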